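Here is today's step, so look at it with me: `CCC[C:2]#[N+:9][CH-:5][C:4](C(F)(F)F)=[CH2:7]>>CCC[C:2]1=[N:9][CH:5]=[C:4](C(F)(F)F)[CH2:7]1`. Start with what sits on the reacting atoms. C2 carries a propyl chain and is triply bonded to N9, which bears the formal plus charge. N9 is joined to C5, a carbon with one hydrogen and the formal minus charge. C5 is joined to C4, and C4 holds the trifluoromethyl group and a double bond to C7, a methylene end.

The step drawn here, read from left to right, is a 1,5-electrocyclisation of a C-vinyl nitrile ylide.

What has to change? C2-C7 forms, and that is the one new bond as drawn. Nothing breaks. You can also follow the drawn bonds along the chain: C2-N9 goes from triple to double, C5-C4 rises to a double bond, and C4-C7 drops to a single bond. The product holds a five-membered ring.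

So you have some questions to ask. What do the two ends of the new bond carry? How far apart are they at the transition state, and how far has each bond changed there? The charges are IAO charges and the bond orders are of Wiberg's kind, in the IAO basis, at B3LYP-D3(BJ)/def2-SVP. In the reactant you find a charge of 0.00 e on C2 at the reactant end of the path and a charge of -0.31 e on C7. The transition state carries a charge of 0.07 e on C2 at the transition state and a charge of -0.33 e on C7.

Now the geometry. The optimised saddle point has a single imaginary frequency of 385i cm-1 and C2-C7 measuring 2.44 Å at the transition state. In the ring you then find C2-C7 measuring 1.51 Å at the product end of the path. What about the new bond in terms of bond order? The saddle point shows a C2-C7 bond order of 0.33 at the transition state, and C2-C7 stands at 25% of its change in bond order. This is an early transition state.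

And the bonds along the chain? The same structure has a C2-N9 bond order of 1.96 at the transition state and a C4-C7 bond order of 1.53. Around C5 stand a C5-C4 bond order of 1.33 and a C5-N9 bond order of 1.37. Do these changes come in separate parts? Along the path the bonds change in one stage.

How high is the climb to this point? The level is ωB97M-V/def2-TZVP//B3LYP-D3(BJ)/def2-SVP in the gas phase, the energies are given in electronic energy and a barrier is counted from the minimum at the reactant end of the path, unless something else is named. The calculation puts the step at a 10.3 kcal/mol barrier at ωB97M-V/def2-TZVP//B3LYP-D3(BJ)/def2-SVP in the gas phase, in electronic energy, above the minimum at the reactant end of the path. And where does the step end, once the ring has closed? It ends with a reaction energy of -50.6 kcal/mol at ωB97M-V/def2-TZVP//B3LYP-D3(BJ)/def2-SVP in the gas phase, in electronic energy, between the minima at the two ends of the path.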